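How far along its path does the saddle point of this step lie, and does the step go with its class?

Drawn as `FC(F)(F)O/[CH:7]=[CH:2]/[CH2:8][B:9](Cl)Cl>>FC(F)(F)O[C@@H:7]([CH:2]=[CH2:8])[B:9](Cl)Cl`, the step has a trifluoromethoxy group on C7: the oxygen of that group is bonded to C7, and its carbon carries three fluorines. C7 also bears one hydrogen and stands in a double bond to C2. C2 bears one hydrogen and is joined by a single bond to C8, a methylene carbon with two hydrogens. C8 carries the boron atom B9, and B9 bears two chlorines. The boron atom and the trifluoromethoxy group are therefore attached at the two ends of a three-carbon chain, with C2 between them.

The step drawn here, read from left to right, is a 1,3-borotropic shift of an allylboron compound.

In the product, C7 carries the trifluoromethoxy oxygen, its hydrogen, the boron atom B9 and C2, four single bonds in all, and it is drawn as a stereocentre with a defined configuration. C2 still bears its one hydrogen and now stands in a double bond to C8, which has become a methylene end with its two hydrogens. The boron atom and the trifluoromethoxy group now share the one carbon C7, and a vinyl group is attached to that same carbon.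

One bond forms and one breaks. B9-C7 forms as the new bond to boron, and B9-C8 breaks. Within the carbon chain, C8-C2 rises to a double bond and C2-C7 drops to a single bond. The two chlorines stay on B9 in both structures, the trifluoromethoxy group stays on C7, and each carbon of the chain keeps the hydrogens it had. The chain of C7, C2 and C8 stays whole, and the two structures differ in the place of the boron atom and the place of the double bond. Boron has three neighbours in both structures: two chlorines and one carbon, which is C8 in the reactant and C7 in the product.

Counted from the minimum at the reactant end of the path, the energies are electronic, at B3LYP-D3(BJ)/def2-SVP in the gas phase; how far a bond has come is measured by the share made of its change in Wiberg bond order from end to end of the path. 28.2 kcal/mol is the barrier, +3.8 kcal/mol the reaction energy. At the saddle point B9-C7 measures 1.77 Å (bond order 0.62) and B9-C8 measures 1.86 Å (bond order 0.55). On the mean the two forming and breaking bonds have come 55% of their way at the saddle point; the 142 steps of its class computed alike show a median of 54%, eight of ten between 50% and 59%: this step lies inside that span. Halved at the median of their reaction energies, +4.5 kcal/mol, these steps show a median of 52% at the saddle points of the less uphill half and of 54% in the other half: in this class the bonds have come less far at the saddle points of the less uphill steps; this step is of the less uphill half. The 159 classes computed alike, cut in three by their median reaction energies: in the most downhill third (-108.0 kcal/mol to -34.6 kcal/mol) the classes' saddle points lie at a median of 26%, in the middle third at 39%, in the third at the uphill end (-9.5 kcal/mol to +38.3 kcal/mol) at 51%; this step's class, at +4.5 kcal/mol, is of the last third; for related steps textbooks know this direction, the more downhill the earlier the saddle point, as the Hammond postulate. In this step's class the bonds have come within 5 points of the class's median in eight of ten or more of the steps: so much to allow for on a next step of the class; less far the less uphill that next step is.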